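Here is the reaction on the board today: `COC(=O)[N-:1][N+:9](C)=[CH2:4].CO[CH:6]=[CH2:3]>>COC(=O)[N:1]1[N:9](C)[CH2:4][CH2:3][C@H:6]1OC`. Which bonds have to be made, and which have to give way? Two bonds form: C4-C3 and N1-C6. Two others change their order: C4-N9 drops to a single bond, and C3-C6 drops to a single bond. You will find no bond that breaks outright.

Now read the partners. Take the left-hand one, `[CH2:4]=[N+:9](C)[N-:1]C(=O)OC`. N1 carries the methoxycarbonyl group and a formal minus charge. N9 is bonded to N1, carries a methyl group and a formal plus charge, and is double-bonded to C4, a methylene carbon. So you have a chain of three heavy atoms, N1, N9 and C4, with N1 and C4 at its ends. The right-hand partner, `[CH2:3]=[CH:6]OC`, brings two atoms: C3, a terminal methylene carbon, and C6, which carries a methoxy group and one hydrogen.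

What joins to what? The ends of the chain meet the ends of the double bond: C4 bonds to C3, and N1 bonds to C6. Where does the methoxy group end up? It stays on C6, which is now bonded to N1 and to C3.

The product, `COC(=O)[N:1]1[C@H:6](OC)[CH2:3][CH2:4][N:9]1C`, holds a five-membered ring with two neighbouring nitrogens. Walk round it: N1, N9, C4, C3, C6, and back to N1. And the formal charges? They are gone in the product as drawn: N1 and N9 are neutral, each with three single bonds to its neighbours. N1 keeps its methoxycarbonyl group, N9 keeps its methyl group, and C6 is drawn as a stereocentre.

All of this happens in one reaction step, and the saddle point computed for it has the exo shape. How high is that pass?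

Energies are electronic, at B3LYP-D3(BJ)/def2-SVP; the barrier is counted from the complex of the two partners; each number in a solvent rests on single points at the gas-phase geometries and is set against the gas phase; 0.5 kcal/mol or less counts as about the same. For this step the calculation gives a barrier of 3.0 kcal/mol in the gas phase. Acetonitrile raises the barrier by 1.2 kcal/mol in the conductor-like model and raises it by 1.1 kcal/mol in SMD. Toluene raises the barrier by 0.6 kcal/mol in the conductor-like model and raises it by 0.4 kcal/mol in SMD: the second counts as about the same as in the gas phase. Acetonitrile leaves the barrier 0.6 kcal/mol above where toluene leaves it, both in the conductor-like model. By charge is meant the IAO charge. The labelled atoms are N1 and N9, the two nitrogens, C4, the methylene carbon on N9, and C3 and C6, the two alkene carbons; at them C4-C3 forms, N1-C6 forms, C4-N9 drops to a single bond and C3-C6 drops to a single bond. At the transition state the labelled atoms bear about as much charge, signs aside, as at the reactant end of the path. In every 100 steps computed alike whose labelled atoms bear about as much charge, signs aside, at the transition state, acetonitrile in the conductor-like model lowers the barrier in 48, raises it in 17 and leaves it about the same in 35: this step belongs to the 17 with the higher barrier; in SMD acetonitrile raises this step's barrier.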